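`C[N:9]([C:8]#N)[CH2:4][N:2](C)C`

The ring of atoms in which the bonds change holds four atoms at the saddle point of this step: N2, C4, N9 and C8, in that order round the ring. The step is drawn as `C[N:9]([C:8]#N)[CH2:4][N:2](C)C>>C[N:9]=[CH2:4].C[N:2](C)[C:8]#N`. A carbon-nitrogen bond forms, two carbon-nitrogen bonds break and a carbon-nitrogen single bond becomes a double bond: this pattern the step shares with the other members of its class, steps that start from one molecule, all from a public data set, all recomputed at one level. Membership goes by the changing bonds and by which of them share an atom, not by what else the molecule bears; the largest member has 10 non-hydrogen atoms.

Which molecule enters the step? One open-chain molecule, `C[N:9]([C:8]#N)[CH2:4][N:2](C)C`. Its methylene carbon C4, with two hydrogens, stands between two nitrogens. N2 bears two methyl groups. N9 bears one methyl group and the cyano group, attached through its carbon C8.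

What changes at C8? This carbon has one bond to a labelled nitrogen at each end of the step, and the partner differs: N9-C8 breaks and N2-C8 forms, a new bond from the nitrogen with two methyl groups to the cyano carbon.

What changes at C4? C4-N2 breaks, and C4-N9 rises to a double bond.

What stands at the end of the step? Two molecules come from the one. One is `C[N:9]=[CH2:4]`, new in its double bond between C4 and N9: C4 now bears two hydrogens and N9, and N9 bears C4 and a methyl group. The other is `C[N:2](C)[C:8]#N`, new in N2-C8: N2 now bears two methyl groups and the cyano group.

In this class one molecule passes through the saddle point; its barriers here are measured from the minimum at the reactant end of the path, at B3LYP-D3(BJ)/def2-SVP, on that level's own geometries and harmonic frequencies, the gas ideal at 1 atm, 298.15 K. The Gibbs free energy of activation is the electronic barrier plus the changes in zero-point energy and thermal enthalpy, plus the entropy term, which is minus the temperature times the change in entropy. This step's barrier: 66.5 kcal/mol in electronic energy, 64.9 kcal/mol in free energy; the correction is -1.6 kcal/mol. Over 156 counted steps of the class: a median correction of -1.9 kcal/mol, -3.6 kcal/mol to -0.6 kcal/mol for four in five; this step's correction lies inside that range. The rule to carry over: electronic barrier less 1.9 kcal/mol gives the barrier in free energy, within 1.7 kcal/mol for at least four in five counted steps. Checked on this step itself: 64.6 kcal/mol from the rule, 64.9 kcal/mol from the calculation, a distance of 0.3 kcal/mol, inside the margin.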